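The forecaster could see the drawn structures and the list of bonds that change. It could not see a single number from the calculation. I start where it started, with the step as drawn: `O=[N+]([O-])c1c2c([n+](c([O-])s2)[O-:1])cc(c1)C(F)(F)F.[CH3:5][Cl:2]>>FC(c1cc2[n+]([O:1][CH3:5])c([O-])sc2c(c1)[N+]([O-])=O)(F)F.[Cl-:2]`

I read the drawing. O1 is bonded to the ring nitrogen of the fused ring system. That system also carries a nitro group and a trifluoromethyl group. C5 is the methyl carbon of the chloromethane, and it is bonded to Cl2. Now the formal charges. The substrate carries one net negative charge. On the product side, the chloride carries the negative charge and the other product is neutral by the same count. The bond O1-C5 forms. The bond C5-Cl2 breaks.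

As drawn, the step is an SN2 attack on an alkyl halide by an anion.

Now the forecaster's reasoning. The forecaster reasoned that the anion would be heavily stabilised. It expected the charge to be shared between O1 and the ring carbonyl oxygen. It expected the nitro and trifluoromethyl groups to drain further density from the ring. It judged that the anion would be a weak nucleophile. It expected the step to have little driving force. It concluded that these two judgements should set the height of the barrier. It pictured a transition state central to slightly late. It expected C5-Cl2 to be stretched and O1-C5 to be partly formed. It guessed a value for the barrier and a length for each of these two bonds.

That is the forecast. I turn to the calculation.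

Energies and coordinates were computed with a neural network potential named OrbMol v2. Counting starts at the complex of the two partners, in gas-phase free energy (1 atm, 298 K, low modes after Grimme), where nothing else is named.

How high is the climb? The computation finds a barrier of 17.5 kcal/mol. The blind guess of 23.0 kcal/mol for the barrier ended up 5.5 kcal/mol too high. One starting conformer lies behind the barrier.

What about the charge on the two partners? Bond orders (Wiberg) and charges are from GFN2-xTB. The substrate has given up charge at the saddle point, and the chloromethane has taken up charge at the transition state.

How far have the two bonds changed? The saddle point has O1-C5 with a bond order of 0.37 at the transition state and C5-Cl2 with a bond order of 0.52.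

I take the lengths one bond at a time. O1-C5 comes up now. The product holds O1-C5 measuring 1.45 Å at the path's end. The saddle point shows O1-C5 at 1.98 Å at the saddle. The guess of 1.95 Å for O1-C5 turned out 0.03 Å too short.

Then C5-Cl2. The reactant holds C5-Cl2 measuring 1.81 Å at the reactant end of the path. The saddle point shows C5-Cl2 at 2.24 Å in the transition state. The guess of 2.22 Å for C5-Cl2 came out 0.02 Å too short. The potential aims to copy ωB97M-V in def2-TZVPD.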